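`[BH3-:3][NH3+:9].CC(C)(c1ccco1)[CH:6]=[O:7]>>[BH2:3][NH2:9].CC(C)(c1ccco1)[CH2:6][OH:7]`

`[BH3-:3][NH3+:9].CCOC(=O)C(C)(C)[CH:6]=[O:7]>>[BH2:3][NH2:9].CCOC(=O)C(C)(C)[CH2:6][OH:7]`

The two reactions shown share their class: either one, taken from left to right as drawn, is a transfer of two hydrogens from an amine borane to a carbonyl group.

Both reactions share the same reacting atoms: an amine borane, with B3 bonded to N9, meets an aldehyde whose carbon C6 carries O7 and is bonded to a quaternary carbon with two methyl groups. In the 2-furyl member, the left-hand side holds the amine borane `[BH3-:3][NH3+:9]` and the aldehyde `CC(C)([CH:6]=[O:7])c1ccco1`; the right-hand side holds `[BH2:3][NH2:9]` and the primary alcohol `CC(C)([CH2:6][OH:7])c1ccco1`. In the ethoxycarbonyl member, the aldehyde on the left-hand side is `CCOC(=O)C(C)(C)[CH:6]=[O:7]`, and the alcohol on the right-hand side is `CCOC(=O)C(C)(C)[CH2:6][OH:7]`. In both members, the right-hand side has H9-O7 and H3-C6, which the left-hand side lacks, while H9-N9 and B3-H3 are gone. C6-O7, drawn double on the left-hand side, is single on the right-hand side. The one changed group is the substituent on the quaternary carbon: a furan ring joined through its carbon next to the ring oxygen in the 2-furyl member, an ethyl ester group joined through its carbonyl carbon in the ethoxycarbonyl member. On each side of each reaction, the atom joining that group to the quaternary carbon lies two bonds from C6 and three from O7.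

A difference of 1.0 kcal/mol or less is too close to call; above that, the lower reaction energy is the more negative or less positive one; neither kind of energy has structures of its own: structures and harmonic frequencies are those of B3LYP-D3(BJ)/def2-SVP; right-hand side less left-hand side, taken between the separate, relaxed molecules of the two sides: that is either member's reaction energy; neither the level nor the medium changes: each number is a reaction energy at B3LYP-D3(BJ)/def2-SVP in the gas phase; each free energy is that of ideal gases at 1 atm and 298.15 K.

The 2-furyl member's reaction energy in electronic energy amounts to -23.9 kcal/mol, the ethoxycarbonyl member's to -26.3 kcal/mol; the ethoxycarbonyl member's reaction energy is the lower of the two, by 2.4 kcal/mol.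

The 2-furyl member has a reaction energy of -21.2 kcal/mol in free energy, the ethoxycarbonyl member one of -23.3 kcal/mol: the ethoxycarbonyl member is lower in reaction energy by 2.1 kcal/mol.

The ethoxycarbonyl member's reaction energy less the 2-furyl member's equals the energy of an exchange on paper, in which the ethoxycarbonyl member's reaction runs forwards and the 2-furyl member's backwards.

Between electronic energy and free energy the shifts in reaction energy are +2.7 kcal/mol for the 2-furyl member, +3.0 kcal/mol for the ethoxycarbonyl member; the difference reads -2.4 kcal/mol in electronic energy and -2.1 kcal/mol in free energy and so changes by 0.3 kcal/mol.

From 249 reactions of this class 271 pairs were formed and counted: the median shift of a reaction energy is 2.0 kcal/mol in size, the median change of a difference 0.4 kcal/mol; eight in ten differences change by 0.8 kcal/mol or less; a lower member can be named in electronic energy in 198 pairs: in free energy the same member is lower in 184, the other in none, and the call is too close in 14; this pair was itself counted.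

If a further pair from the class is to be judged, take the difference as it stands in electronic energy and use that value in free energy: eight pairs out of ten stay within 0.8 kcal/mol; the ranking is kept in 184 of 198 ranked pairs; single reaction energies are shifted at least twice as much, 2.0 kcal/mol against 0.4 kcal/mol in the median; what is measured is the change of the kind of energy, not the error of the harmonic treatment.

The rule, applied to this pair, misses by 0.3 kcal/mol, within the 0.8 kcal/mol allowed; the ethoxycarbonyl member stays the lower member, in electronic energy and in free energy.

How often such an estimate holds was counted on some computed cases of the class; for further cases it may hold less often.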